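`Clc1ccc(/[CH:5]=[S+:4]/[O-:7])cc1.CC[C:1]#[CH:8]`

Five atoms make up the ring in which the bonds change: C5, S4 and O7 from one starting material, C1 and C8 from the other. On the page, the whole reaction is `Clc1ccc(/[CH:5]=[S+:4]/[O-:7])cc1.CC[C:1]#[CH:8]>>CC[C:1]1=[CH:8][C@@H:5](c2ccc(Cl)cc2)[S:4][O:7]1`.

Take the sulfur partner, `[O-:7]/[S+:4]=[CH:5]/c1ccc(Cl)cc1`. Start at the benzene ring, which carries a chlorine atom at one end and C5 at the para position opposite. C5 holds one hydrogen and is double-bonded to S4. S4 carries O7. The drawing puts a plus charge on S4 and a minus charge on O7, and across the double bond it sets the chlorophenyl group trans to O7.

The other partner is `[CH:8]#[C:1]CC`, a chain of four carbons with the triple bond at its end. C8 is the terminal carbon and holds one hydrogen. C1 is the inner carbon of the triple bond and carries the ethyl group.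

Two new bonds close the ring: C5-C8 forms, and O7-C1 forms. In the same step, C5-S4 drops to a single bond, and the triple bond C8-C1 drops to a double bond.

The product is `CC[C:1]1=[CH:8][C@@H:5](c2ccc(Cl)cc2)[S:4][O:7]1`, a neutral five-membered ring of one oxygen, one sulfur and three carbons. Going round it, the atoms run C1, C8, C5, S4, O7 and back to C1. The ethyl group stays on C1, which now also holds O7 and is double-bonded to C8. C8 keeps its hydrogen. C5 keeps its hydrogen and the chlorophenyl group, with the chlorine untouched on the benzene ring, and it is now a stereocentre, bonded to C8 and S4. S4 has two neighbours in the ring and carries no drawn charge.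

As drawn, this reaction is a 1,3-dipolar cycloaddition of a sulfine (a thiocarbonyl oxide) to an alkyne; a card of that class is counted over 44 such reactions that we have computed ourselves, each with a path that joins its two ends; all of them are computed here along the path that bonds the substituted carbon of the alkyne to the oxygen end of the dipole, and vary in the group trans to the oxygen on the thiocarbonyl S-oxide's hydrogen-bearing carbon and in the group on the triple bond. The level is ωB97M-V/def2-TZVP//B3LYP-D3(BJ)/def2-SVP in the gas phase, the energies are electronic, and a barrier counts from the separated molecules. On the card the middle eight tenths of the barriers run from 15.9 kcal/mol to 20.4 kcal/mol, around a median of 17.9 kcal/mol. How far such an estimate carries, the members show: left out in turn and given the median of the others, they are missed by 1.3 kcal/mol on the mean; for 75% of them the estimate lies within two kcal/mol. For this reaction the estimate, the median of the other members, is 18.0 kcal/mol. The calculation gives a barrier of 17.8 kcal/mol. Among the card's barriers this one lies inside the span that holds eight of ten. The estimate came out 0.2 kcal/mol too high, a miss smaller than the card's mean error of 1.3 kcal/mol. At the saddle point, C5-C8: between 2.06 Å and 2.24 Å in eight of ten of the card's reactions, 2.09 Å by the card's estimate, 2.16 Å in the calculation; O7-C1: between 2.13 Å and 2.42 Å in eight of ten of the card's reactions, 2.36 Å by the card's estimate, 2.22 Å in the calculation. The saddle point is early, judged by how far the bond changes have come.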